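`COc1ccc([CH:3]=[N+:7]=[N-:5])cc1.C[C:4]#[CH:1]>>COc1ccc([C@H:3]2[N:7]=[N:5][CH:1]=[C:4]2C)cc1`

`COc1ccc([CH:3]=[N+:7]=[N-:5])cc1.Cl[C:4]#[CH:1]>>COc1ccc([C@H:3]2[N:7]=[N:5][CH:1]=[C:4]2Cl)cc1`

One class holds both reactions shown: taken from left to right as drawn, either one is a 1,3-dipolar cycloaddition of a diazo compound to an alkyne.

Both reactions start from one and the same diazo compound, `COc1ccc([CH:3]=[N+:7]=[N-:5])cc1`: a carbon, C3, carrying one hydrogen and a benzene ring with a methoxy group on it, and then the two nitrogens N7 and N5 in a row, N7 with the plus charge and N5 with the minus. On the left-hand side it stands beside an alkyne, with the triple bond between C4 and C1. On the right-hand side of either reaction stands one molecule, built around a five-membered ring of C3, N7, N5, C1 and C4. Nothing splits off: every atom of the two left-hand molecules is in the product. The right-hand side has two bonds that the left-hand side lacks: C3-C4 forms, and N5-C1 forms. C3-N7 drops to a single bond, C4-C1 drops to a double bond, and the charges on N7 and N5 are gone.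

The one change is on the alkyne. The methyl member has a methyl group on C4; the chloro member has a chlorine atom there. That puts the group directly on an atom whose bonds change. On the left it sits at one end of the triple bond; on the right, on the ring atom C4, next to both C3 and C1.

Neither kind of energy has structures of its own: structures and harmonic frequencies are those of B3LYP-D3(BJ)/def2-SVP; two reaction energies within 1.0 kcal/mol of each other are too close to call; otherwise the more negative one is named as the lower; only the kind of energy changes; level and medium stay B3LYP-D3(BJ)/def2-SVP and the gas phase; right-hand side less left-hand side, taken between the separate, relaxed molecules of the two sides: that is either member's reaction energy; the conditions behind a free energy are an ideal gas at 1 atm for each molecule, and 298.15 K; a product that is one molecule has less free motion than the two reactants had, and only the free energy counts that loss of entropy.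

The reaction energies in electronic energy are -49.4 kcal/mol (the methyl member) and -55.2 kcal/mol (the chloro member), so that the chloro member lies 5.8 kcal/mol lower.

The methyl member's reaction energy in free energy amounts to -32.8 kcal/mol, the chloro member's to -39.4 kcal/mol; the chloro member's reaction energy is the lower of the two, by 6.6 kcal/mol.

The difference, the chloro member's reaction energy less the methyl member's, is what a formal exchange would cost or give: the chloro member's reaction forwards together with the methyl member's backwards.

The step from electronic energy to free energy changes the reaction energy of the methyl member by +16.6 kcal/mol and that of the chloro member by +15.8 kcal/mol; the difference between the two changes by 0.8 kcal/mol, from -5.8 kcal/mol to -6.6 kcal/mol.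

For 329 pairs from 315 reactions of the class, a pair's difference changes by a median of 0.5 kcal/mol, against 17.5 kcal/mol for a reaction energy alone, both as sizes; in eight pairs out of ten the change is 1.3 kcal/mol or less; a lower member is named in electronic energy in 261 pairs; in free energy that member stays lower in 231, gives way in none, and the call is too close in 30; that count includes this pair.

For a pair of the class that was not counted, take the difference as it stands in electronic energy and use that value in free energy: eight pairs out of ten stay within 1.3 kcal/mol; the lower member stays the lower in 231 of 261 pairs that can be ranked; for a single reaction energy the median shift is 17.5 kcal/mol, two times the difference's 0.5 kcal/mol or more; whether the harmonic treatment is right in itself, these counts do not say.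

The rule, applied to this pair, misses by 0.8 kcal/mol, within the 1.3 kcal/mol allowed; in electronic energy as in free energy, the lower reaction energy belongs to the chloro member.

How often such an estimate holds was counted on some computed cases of the class; for further cases it may hold less often.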